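Notes to self on the furyl pair. Drawn for the 3-furyl member, the reaction is `CC[C:4]([CH:1]=[CH2:5])=[CH2:7].c1cc(C[CH:3]=[O:6])co1>>CC[C:4]1=[CH:1][CH2:5][C@H:3](Cc2ccoc2)[O:6][CH2:7]1`. The partner `[CH2:5]=[CH:1][C:4](=[CH2:7])CC` is common to both members. Its two diene ends, C5 and C7, carry only hydrogens, and the ethyl group sits on C4, next to C7. The aldehyde `[O:6]=[CH:3]Cc1ccoc1` brings C3 and O6. C3 carries one hydrogen and a methylene, and the furan ring hangs on that methylene.

Two bonds form, C5-C3 and C7-O6, and these close a ring of six atoms. C3-O6 drops to a single bond, as do C5-C1 and C4-C7, and C1-C4 rises to a double bond.

The other aldehyde is `O=CCc1ccco1`. That is the one change, and it sits out on the ring, on no atom that gains a bond. In the 2-furyl member the ring carbon bearing the methylene is bonded to the ring oxygen. In the 3-furyl member that carbon is bonded to two ring carbons.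

The forecaster reasoned that the methylene spacer would damp any effect of the ring on the carbonyl. It reasoned that a 2-furyl group should withdraw slightly more electron density and that its ring oxygen might offer a mild contact. It assumed that the two rings would differ negligibly in size and in remoteness. The forecaster expected these effects to be small and to cancel in part. It concluded that the two barriers should come out about the same, with the 2-furyl member very slightly lower.

Here the level is ωB97M-V/def2-TZVP//B3LYP-D3(BJ)/def2-SVP in the gas phase, energies are told in electronic energy and a barrier is measured from the separated molecules, save where something else is named. On the two barriers: the blind forecast that the two barriers would come out about the same does not hold: the barrier in electronic energy above the separated molecules at ωB97M-V/def2-TZVP//B3LYP-D3(BJ)/def2-SVP in the gas phase for the 2-furyl member, 23.9 kcal/mol, is lower than that for the 3-furyl member, 25.4 kcal/mol. The blind forecast of 0.4 kcal/mol for the gap between the two barriers in electronic energy above the separated molecules at ωB97M-V/def2-TZVP//B3LYP-D3(BJ)/def2-SVP in the gas phase came out 1.1 kcal/mol too small. Swapping the 2-furyl ring for the 3-furyl ring is the one change in the pair: the barrier in electronic energy above the separated molecules at ωB97M-V/def2-TZVP//B3LYP-D3(BJ)/def2-SVP in the gas phase of the 3-furyl member lies 1.5 kcal/mol above that of the 2-furyl member.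

Next questions: how far have C5-C3 and C7-O6 come at each transition state, and what charge sits on C5, C7, C3 and O6? The charges are IAO charges and the bond orders are of Wiberg's kind, in the IAO basis, at B3LYP-D3(BJ)/def2-SVP. The two members are about the same in the mean share of their change in bond order that the two forming bonds have made, the charge on C5, the charge on C7, the charge on C3, the charge on O6 and the synchronicity, all at the transition state. As for the place of the saddle point on the path, the transition state is central in both members.

Then the far end of the step, the two products: the reaction energy in electronic energy between the separate, relaxed molecules of the two sides at ωB97M-V/def2-TZVP//B3LYP-D3(BJ)/def2-SVP in the gas phase for the 2-furyl member, -28.3 kcal/mol, and that for the 3-furyl member, -28.7 kcal/mol, are about the same. Back to the barriers for a last look: the barrier in electronic energy above the separated molecules at B3LYP-D3(BJ)/def2-SVP in the gas phase for the 2-furyl member, 17.5 kcal/mol, is lower than that for the 3-furyl member, 18.9 kcal/mol.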